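Given `O=[C:3]1[CH2:7]/[C:6](=C/c2ccncc2)[O:5]1>>O=[C:3]=[O:5].C(c1ccncc1)=[C:6]=[CH2:7]`, which bonds change, and how far, in which direction and with what margin is the barrier of this step corrected?

The step drawn here, read from left to right, is a loss of carbon dioxide from a 4-alkylidene beta-lactone to an allene.

C7-C3 and O5-C6 are the two bonds that break, and no bond forms between atoms that were apart. The reactant `O=[C:3]1[CH2:7]/[C:6](=C/c2ccncc2)[O:5]1` holds a four-membered ring of C3, C7, C6 and O5. C3 is the carbonyl carbon of the lactone: it bears the exocyclic oxygen and is joined to the ring oxygen O5 and to C7. C7 is a methylene carbon between C3 and C6. C6 bears O5 and an exocyclic double bond to a carbon that carries one hydrogen and a pyridine ring, joined through the ring carbon opposite the nitrogen. C3-O5 rises to a double bond, and C3 ends as the centre of `O=C=O`, with two double bonds to oxygen. C7-C6 rises to a double bond, and C6 now bears two double bonds as the central carbon of `[CH2:7]=[C:6]=Cc1ccncc1`, with C7 a terminal methylene.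

In this class one molecule passes through the saddle point; its barriers here are measured from the reactant at its lowest located minimum, at B3LYP-D3(BJ)/def2-SVP, gas phase, on that level's own geometries and harmonic frequencies. At absolute zero the vibrations still hold energy, the zero-point energy; its change up to the saddle point corrects the electronic barrier. In electronic energy the barrier is 49.3 kcal/mol, with zero-point energy 46.0 kcal/mol: this step's correction comes to -3.3 kcal/mol. Counted over 60 of the class's steps, the correction has a median of -3.0 kcal/mol; the middle four fifths reach from -3.3 kcal/mol to -2.7 kcal/mol; the step told here lies at the lower end of that range. The rule to carry over: electronic barrier less 3.0 kcal/mol gives the barrier with zero-point energy, within 0.3 kcal/mol for at least four in five counted steps. 49.3 kcal/mol less 3.0 kcal/mol leaves 46.3 kcal/mol; computed: 46.0 kcal/mol; the gap, 0.3 kcal/mol, lies inside the margin.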